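Look at the board with me: `c1ccc([N+:5](=[CH2:1])[O-:4])cc1.CC[C:3]#[CH:6]>>CC[C:3]1=[CH:6][O:4][N:5](c2ccccc2)[CH2:1]1`. What should strike you first in those two structures? The forecaster thought that both new bonds would grow at one single transition state. The step drawn here, read from left to right, is a 1,3-dipolar cycloaddition of a nitrone to an alkyne. Partner A is `[CH2:1]=[N+:5]([O-:4])c1ccccc1`, which bears C1, O4 and N5, and partner B is `[CH:6]#[C:3]CC`, which bears C3 and C6.

Read the drawing with care before you reason any further. N5 carries the phenyl group and a formal positive charge, and O4 carries a formal negative charge. C1 is the methylene end of the nitrone, doubly bonded to N5. In partner B the ethyl group sits on C3, and C6 is the terminal carbon with its hydrogen. Two bonds form, C1-C3 and O4-C6, so a ring of five atoms closes: C1, N5, O4, C6 and C3. C1-N5 drops to a single bond, and C3-C6, triple on the left, is double on the right.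

What lengths should you write down for the new bonds at the saddle point? The forecaster reasoned that C1-C3 would be the longer bond, because carbon-carbon bonds should be intrinsically longer. It expected O4-C6 to be the shorter bond, because a carbon-oxygen bond would have a smaller equilibrium length and the nitrone oxygen would be nucleophilic.

How high should the barrier be? The forecaster judged that an alkyne with no electron-withdrawing activation would be a poor partner for the nitrone. It thought that the phenyl group on N5 would stabilise the dipole by conjugation. It expected the entropic cost of aligning the two partners to inflate the barrier in free energy as well. The forecaster concluded that all three points would push the barrier up.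

And the look of the transition state? The forecaster pictured it as central on the path, since the partial bonds would still stand above their final lengths.

Now open the calculation. How many stages do you see? The path runs in one stage, and the saddle point has a single imaginary frequency of 389i cm-1. Measure the new carbon-carbon bond in the optimised structure, and you read C1-C3 at 2.19 Å at the transition state. The forecast of 2.30 Å for C1-C3 turned out 0.11 Å too long, which counts as a hit. On the oxygen side the saddle point shows O4-C6 at 2.18 Å. The forecast of 2.12 Å for O4-C6 turned out 0.06 Å too short, which counts as a hit.

So how high is the climb? You need the ground rules for the energies at this point: unless the sentence names something else, read every energy as free energy (harmonic, 1 atm) at ωB97M-V/def2-TZVP on geometries from B3LYP-D3(BJ)/def2-SVP in the gas phase and every barrier as measured from the complex of the two partners. The climb to the saddle point comes out as a barrier that comes to 20.5 kcal/mol in free energy (harmonic, 1 atm) above the complex of the two partners at ωB97M-V/def2-TZVP//B3LYP-D3(BJ)/def2-SVP in the gas phase. The blind forecast of 26.0 kcal/mol for the barrier in free energy (harmonic, 1 atm) above the complex of the two partners at ωB97M-V/def2-TZVP//B3LYP-D3(BJ)/def2-SVP in the gas phase turned out 5.5 kcal/mol too high.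

And the step as a whole? Across the path you find a reaction energy that comes to -39.6 kcal/mol in free energy (harmonic, 1 atm) between the minima at the two ends of the path at ωB97M-V/def2-TZVP//B3LYP-D3(BJ)/def2-SVP in the gas phase.

Now set the frontier orbitals of the two partners side by side. Partner A offers the HOMO of partner A at -6.2 eV at B3LYP-D3(BJ)/def2-SVP and the LUMO of partner A at -1.6 eV at B3LYP-D3(BJ)/def2-SVP. Partner B offers the HOMO of partner B at -7.3 eV at B3LYP-D3(BJ)/def2-SVP and the LUMO of partner B at 1.0 eV at B3LYP-D3(BJ)/def2-SVP. The gap from the HOMO of partner A to the LUMO of partner B at B3LYP-D3(BJ)/def2-SVP, 7.2 eV, is larger than the gap from the HOMO of partner B to the LUMO of partner A at B3LYP-D3(BJ)/def2-SVP, 5.7 eV.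

What happens inside the bonds at the saddle point? Keep one definition in mind here: by bond order is meant the Wiberg bond order in the IAO basis, by charge the IAO charge, at B3LYP-D3(BJ)/def2-SVP. The bond order of C1-C3 at the transition state, 0.33, and that of O4-C6, 0.29, are about the same. Then look at bonds that the partners brought with them, where the saddle point shows C1-N5 with a bond order of 1.37 at the transition state, C3-C6 with a bond order of 2.51 and N5-O4 with a bond order of 1.23. Does charge pass from one partner to the other? The saddle point carries a net charge of 0.00 e on partner A at the transition state and a net charge of 0.00 e on partner B at the transition state. In the motion across the saddle point, C1-C3 makes up 64% of the stretching of the two forming bonds in the imaginary mode, and O4-C6 makes up 36% of the stretching of the two forming bonds in the imaginary mode.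

How far along the path does all this place the structure? For a yardstick, take C1-C3 at 1.51 Å at the product end of the path and O4-C6 at 1.36 Å. Against the full change, C1-C3 has made 33% of its change in bond order at the transition state, and O4-C6 has made 26% of its change in bond order. On average the two forming bonds stand at 29% of their change in bond order, and the structure has a synchronicity of 0.88 at the transition state. The blind forecast that the transition state would be central does not hold: the saddle point is early.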